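What did the forecaster have to go on? It had the drawn structures, the list of bonds that change, and the name of the method. It had no geometry, no energy and no frequency. The reactant `CC1[C:2](=O)[CH:5]1[CH:7]=[C:4]=O` is a three-membered ring ketone. One ring carbon bears a methyl group, and the ring carbon C5 bears the side chain that runs through C7 to the ketene carbon C4. The product `CC1[C:2](=O)[C:4](=O)[CH:7]=[CH:5]1` is a five-membered ring in which the two carbonyl carbons, C2 and C4, are neighbours. To get from one to the other, C2-C4 forms and C2-C5 breaks. C7-C5 rises to a double bond and C4-C7 drops to a single bond. The reacting atoms C2, C5, C7 and C4 form a ring of four atoms at the transition state.

The forecaster pictured the acyl carbon C2 migrating across the unit of C5, C7 and C4. It reasoned that the electrons of the breaking ring bond would become the new double bond, and that the electrons of the ketene double bond would become the new single bond. Such a smooth flow should, it thought, keep the cost of the shift moderate, since the ring bonds to C2 were assumed to be weak. On the place of the saddle point, the forecaster argued that a strongly energy-releasing step should not have a late one. It also reasoned that cutting a ring bond to a carbonyl carbon would still need appreciable stretching, so it guessed a position near the middle. The migrating carbon was expected to bridge both partners, with the forming bond guessed the longer of the two.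

What has to be known first is whether the saddle point is a proper one and what moves in it. The optimised structure has a single imaginary frequency of 837i cm-1, and of the stretching of the two forming and breaking bonds in the imaginary mode, C2-C4 makes up 65%. How long is the new bond there? The calculation finds C2-C4 measuring 2.10 Å at the transition state, against C2-C4 measuring 1.56 Å at the product end of the path. On this distance, the blind forecast of 2.15 Å for C2-C4 at the transition state came out 0.05 Å too long, which counts as a hit. And the ring bond that opens? It starts as C2-C5 measuring 1.48 Å at the reactant end of the path and appears as C2-C5 measuring 1.87 Å at the transition state. The forecast of 2.05 Å for C2-C5 came out 0.18 Å too long.

Lengths alone do not tell how far a bond has changed, and a second measure is needed; by bond order is meant the Wiberg bond order in the IAO basis, by charge the IAO charge. By that measure C2-C4 has covered 35% of the way to its product bond order at the transition state, and C2-C5 has covered 49% of the way to its product bond order. Across both, the two forming and breaking bonds have made 42% of their change in bond order on average. The flanking bonds of the four-atom ring show a bond order of 1.28 for C7-C5 and a bond order of 1.44 for C4-C7. As to where the saddle point lies, the blind forecast that the transition state would be central holds: the transition state is central. Does the change come in separate phases? Here along the path the bonds change in one stage.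

The remaining question is how high the saddle point stands, and a convention must be fixed before any answer: what follows is electronic energy at B3LYP-D3(BJ)/def2-SVP in the gas phase wherever nothing else is named, with each barrier counted from the minimum at the reactant end of the path. Between the two ends the computed path has a -39.9 kcal/mol reaction energy in electronic energy between the minima at the two ends of the path at B3LYP-D3(BJ)/def2-SVP in the gas phase. How does the height depend on the functional? A single-point check yields a barrier in electronic energy above the minimum at the reactant end of the path at M06-2X/def2-TZVP//B3LYP-D3(BJ)/def2-SVP in the gas phase that comes to 44.5 kcal/mol. Another yields a barrier in electronic energy above the minimum at the reactant end of the path at ωB97M-V/def2-TZVP//B3LYP-D3(BJ)/def2-SVP in the gas phase that comes to 43.2 kcal/mol. On the optimised surface itself the step has a barrier in electronic energy above the minimum at the reactant end of the path at B3LYP-D3(BJ)/def2-SVP in the gas phase that comes to 40.0 kcal/mol. Concerning that height, the blind forecast of 22.0 kcal/mol for the barrier in electronic energy above the minimum at the reactant end of the path at B3LYP-D3(BJ)/def2-SVP in the gas phase came out 18.0 kcal/mol too low.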